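`N#C/[CH:5]=[CH:1]/[CH:7]=[CH2:4].COC(=O)[CH:8]=[CH2:2]`

The forecaster reasoned that both reacting molecules carry a group that pulls electron density away. It reasoned that neither direction of electron flow between them would be strongly helped. The interaction between the two was expected to be weak, and the barrier was expected to be raised with respect to a diene that carries an electron-releasing group. The forecaster thought that the need to reach the s-cis form would cost some energy, and it thought that the loss of conjugation with the cyano group at C5 would add to the climb. On the two new bonds the forecaster argued that the cyano group would polarise the diene toward C4. It reasoned that the cyano-bearing terminus C5 would be slow to bond to C2. The C4-C8 contact was therefore expected to be the shorter of the two at the saddle point, and the C5-C2 contact was expected to be clearly the longer. The forecaster assumed that the step would release much energy, and it concluded that the saddle point should come early on the way to the product.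

What the drawn structures show is this. In the labelled reaction `N#C/[CH:5]=[CH:1]/[CH:7]=[CH2:4].COC(=O)[CH:8]=[CH2:2]>>COC(=O)[C@@H:8]1[CH2:4][CH:7]=[CH:1][C@H:5](C#N)[CH2:2]1`, partner A is `[CH2:4]=[CH:7]/[CH:1]=[CH:5]/C#N`, which bears C1, C4, C5 and C7, and partner B is `[CH2:2]=[CH:8]C(=O)OC`, which bears C2 and C8. The cyano group stands on C5, at one end of the four-carbon chain C5, C1, C7, C4, and the ester group stands on C8. The bond C4-C8 forms and the bond C5-C2 forms, so a six-membered carbon ring closes. Within that ring C7-C1 rises to a double bond. C4-C7 drops to a single bond, C1-C5 drops to a single bond, and C8-C2 drops to a single bond. The product `COC(=O)[C@@H:8]1[CH2:4][CH:7]=[CH:1][C@H:5](C#N)[CH2:2]1` thus carries the ester group and the cyano group on ring carbons that are separated by the methylene carbon C2.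

The saddle point located by the calculation is endo, with the diene unit s-cis and the reacting atoms in a ring of six atoms, and the path has a single stage. It is characterised by a single imaginary frequency of 480i cm-1. The geometry comes next, bond by bond. The optimised structure has C4-C8 measuring 2.28 Å at the transition state. For this contact, the forecast of 2.20 Å for C4-C8 is 0.08 Å shorter than the calculated value and counts as a hit. The other new bond appears with C5-C2 measuring 2.20 Å. The forecast of 2.50 Å for C5-C2 is 0.30 Å longer than the calculated value. Set side by side, C5-C2 at the transition state, 2.20 Å, is shorter than C4-C8, 2.28 Å. The forecast that C4-C8 would be the shorter of the two does not hold. In the motion along the reaction coordinate, C4-C8 makes up 49% of the stretching of the two forming bonds in the imaginary mode.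

How far the bonding has come is a separate question from distance, and it needs a convention: bond orders are Wiberg bond orders in the IAO basis and charges are IAO charges, at B3LYP-D3(BJ)/def2-SVP. By that count the new bonds show a bond order of 0.33 for C4-C8 at the transition state and a bond order of 0.37 for C5-C2. The bond that becomes the ring double bond has a bond order of 1.40 for C7-C1, and the dienophile bond has a bond order of 1.48 for C8-C2. Expressed as progress, the two forming bonds have made 36% of their change in bond order on average. Concerning the position of the saddle point along the path, the blind forecast that the transition state would be early holds: the transition state is early.

The energies remain, and their convention is stated once: unless something else is named, an energy here is an electronic energy at ωB97M-V/def2-TZVP on geometries from B3LYP-D3(BJ)/def2-SVP in the gas phase, and a barrier is counted from the separated molecules. The product side lies at a -44.0 kcal/mol reaction energy in electronic energy between the separate, relaxed molecules of the two sides at ωB97M-V/def2-TZVP//B3LYP-D3(BJ)/def2-SVP in the gas phase. A decomposition is available at the level of the geometry, where the 19.6 kcal/mol of electronic energy to distort partner A, the 8.6 kcal/mol of electronic energy to distort partner B and the electronic interaction energy of -16.8 kcal/mol between them add up to the barrier of 11.4 kcal/mol in electronic energy above the separated molecules at B3LYP-D3(BJ)/def2-SVP in the gas phase. The refined single-point energy yields a 17.4 kcal/mol barrier in electronic energy above the separated molecules at ωB97M-V/def2-TZVP//B3LYP-D3(BJ)/def2-SVP in the gas phase. As to the height of the climb, the blind forecast of 18.0 kcal/mol for the barrier in electronic energy above the separated molecules at ωB97M-V/def2-TZVP//B3LYP-D3(BJ)/def2-SVP in the gas phase lies 0.6 kcal/mol over the calculated value and counts as a hit.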